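`FC(F)(F)[C:8]#[N+:9][O-:1].C[C:4](C)=[N:7]C1CC1`

Let us begin at the board with the ring of five atoms in which the bonds change: O1, N9, C8, N7 and C4. The step we have drawn is `FC(F)(F)[C:8]#[N+:9][O-:1].C[C:4](C)=[N:7]C1CC1>>C[C:4]1(C)[O:1][N:9]=[C:8](C(F)(F)F)[N:7]1C1CC1`. The step drawn here, read from left to right, is a 1,3-dipolar cycloaddition of a nitrile oxide to an imine. Partner A is `[O-:1][N+:9]#[C:8]C(F)(F)F`, which bears O1, C8 and N9, and partner B is `C[C:4](C)=[N:7]C1CC1`, which bears C4 and N7.

Now we read the drawing. O1 carries the formal negative charge of partner A and N9 the formal positive charge. C8 bears the trifluoromethyl group. In partner B, C4 bears two methyl groups, N7 bears the cyclopropyl group, and these two atoms share a double bond. Two bonds form: C8-N7 and O1-C4. C8-N9 drops to a double bond, and N7-C4 drops to a single bond. That leaves us with some open questions. Which partner gives electrons? Which new bond has come further at the transition state? How high is the climb, and where does the step end?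

We take the electrons to begin with. For the frontier orbitals, the gap from the HOMO of partner A to the LUMO of partner B at B3LYP-D3(BJ)/def2-SVP, 8.5 eV, is larger than the gap from the HOMO of partner B to the LUMO of partner A at B3LYP-D3(BJ)/def2-SVP, 5.6 eV. A word on terms before we go on: charges are IAO charges and bond orders are Wiberg bond orders in the IAO basis, at B3LYP-D3(BJ)/def2-SVP. Turning to the charges, partner B has given up 0.23 e of charge at the transition state. On the atom that attacks C8, the calculation has -0.31 e on N7 at the reactant end of the path, and then -0.21 e on N7 at the transition state.

Next we look at the geometry. The optimised saddle point has C8-N7 at 2.00 Å and O1-C4 at 2.94 Å. For comparison, the ring in the product has C8-N7 at 1.38 Å at the product end of the path and O1-C4 at 1.45 Å. How far has each new bond come? C8-N7 has made 30% of its change in bond order at the transition state, and O1-C4 has made 7% of its change in bond order. At the transition state, C8-N7 is further along than O1-C4. What about the bonds that were already there? The same structure carries a C8-N9 bond order of 2.04 at the transition state, an N7-C4 bond order of 1.71 and an O1-N9 bond order of 1.42. Where does this point lie along the path? On average the two forming bonds stand at 19% of their change in bond order, and the transition state is early.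

Now we can ask about the height of the climb. Unless something else is named, barriers are counted from the complex of the two partners and given in electronic energy, in the gas phase, at ωB97M-V/def2-TZVP//B3LYP-D3(BJ)/def2-SVP. The calculation gives a 12.7 kcal/mol barrier above the complex of the two partners, in electronic energy at ωB97M-V/def2-TZVP//B3LYP-D3(BJ)/def2-SVP in the gas phase. And where does the step end? The path closes with a reaction energy that comes to -46.9 kcal/mol between the minima at the two ends of the path, in electronic energy at ωB97M-V/def2-TZVP//B3LYP-D3(BJ)/def2-SVP in the gas phase.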